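At the reactant end of the path lies the open chain `[CH2:9]=[C:5]([N-:4][N+:3]#[C:8]c1ccoc1)OC`. Read from the methoxy group, it runs to C5, which also carries a double bond to the methylene carbon C9. C5 is joined to N4, which bears a formal negative charge. N4 is joined by a single bond to N3, which bears a formal positive charge, and N3 is joined by a triple bond to C8. C8 carries a furan ring. C8 and C9 stand at the two ends of this chain and share no bond.

The reaction as drawn is `CO[C:5](=[CH2:9])[N-:4][N+:3]#[C:8]c1ccoc1>>CO[C:5]1=[N:4][N:3]=[C:8](c2ccoc2)[CH2:9]1`. As drawn, from left to right, this step is a 1,5-electrocyclisation of an N-vinyl nitrile imine. C8-C9 is the new bond, and it closes the chain. The product `CO[C:5]1=[N:4][N:3]=[C:8](c2ccoc2)[CH2:9]1` contains, besides the furan ring, a second five-membered ring, made of three carbons and two nitrogens. In the drawing, N4-C5 rises to a double bond and C5-C9 drops to a single bond. C8-N3 goes from a triple bond to a double bond. C9 becomes a ring methylene group, the methoxy group stays on C5, and the formal charges on N3 and N4 are gone from the product.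

The setting, unless another is named: electronic energy, B3LYP-D3(BJ)/def2-SVP, the gas phase, with a barrier measured from the minimum at the reactant end of the path. Bond orders are Wiberg bond orders in the IAO basis. The atoms to watch along the path are C8 and C9, the two ends of the one bond that forms. 1% into the stretch of the path in which the bonds change, the electronic energy at B3LYP-D3(BJ)/def2-SVP in the gas phase stands at 9.7 kcal/mol above the minimum at the reactant end of the path; C8-C9 is 2.76 Å long (bond order 0.13).

Where does the transition state lie? The transition state lies at 27% of the stretch of the path in which the bonds change.

How high is this saddle point? The calculation gives a 12.5 kcal/mol barrier in electronic energy above the minimum at the reactant end of the path at B3LYP-D3(BJ)/def2-SVP in the gas phase and a 9.9 kcal/mol barrier in electronic energy above the minimum at the reactant end of the path at ωB97M-V/def2-TZVP//B3LYP-D3(BJ)/def2-SVP in the gas phase.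

How far has C8-C9 come at the transition state? At the transition state the forming bond stands at 23% of its change in bond order; under 40% counts as early and over 60% as late, so it is early; the per cent of the stretch measures something else, the place on the way.

Where on the path is C8-C9 half changed? C8-C9 is half changed at 49% of the stretch of the path in which the bonds change. Along the path the bonds change in one stage.

The bond in view stays C8-C9. What are its length and its bond order further along the path? 75% into the stretch of the path in which the bonds change, the electronic energy at B3LYP-D3(BJ)/def2-SVP in the gas phase stands at 8.2 kcal/mol below the minimum at the reactant end of the path; C8-C9 is 1.93 Å long (bond order 0.81). The path goes on beyond the point at 75% of that stretch: the energy there is still 37.7 kcal/mol above the minimum at the product end of the path. The step has a reaction energy that comes to -45.9 kcal/mol in electronic energy between the minima at the two ends of the path at B3LYP-D3(BJ)/def2-SVP in the gas phase. This step's reaction energy is better taken from ωB97M-V/def2-TZVP, which on the same geometries gives -56.9 kcal/mol.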